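Start with what is drawn. The amide `C[C:4](N)=[O:1]` has a carbonyl carbon, C4, that carries a methyl group, an amino group and the double-bonded oxygen O1. The ether `C[O:6][C:2](C)(C)C` has an oxygen, O6, sitting between a methyl group and the quaternary carbon C2, which bears three methyl groups. In the product `C[O:6][C:4](C)(N)[O:1][C:2](C)(C)C` the carbon C4 has four single bonds: to its methyl group, to the amino group, to O6 and to O1. O1 in turn is bonded to C2.

Comparing the two sides gives the list of changes. O6-C4 forms. C2-O1 forms. C2-O6 breaks. C4-O1 drops to a single bond. The four atoms O1, C4, O6 and C2 make up a four-membered ring of reacting atoms at the transition state.

From the structures alone, the forecaster reasoned that a carbon with three methyl groups carries positive charge well. It therefore expected C2 at the saddle point to look like a cation placed between the two oxygens. The forecaster argued that a bare methoxide would be very unfavourable without solvent, so O6 should attach itself substantially to C4. It expected the contact between C2 and O1 to remain long, and it guessed O6-C4 to be the more advanced of the two new bonds. For the barrier, the forecaster thought a neutral four-centre addition of this kind should be costly. It reasoned that the stabilised cation would reduce the cost, while the loss of amide conjugation and unscreened charge separation would add to it.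

The energies are electronic energies at B3LYP-D3/TZVP in the gas phase, each side as the set optimised it, each molecule on its own: the energies and the saddle point come from the RGD1 data set, which assigned the saddle point to this reaction with a trained classifier and reports no path followed from it at a DFT level. Ours are the bond orders (Wiberg, IAO basis) and the IAO charges, at B3LYP-D3(BJ)/def2-SVP on the set's geometries.

How long are the three forming and breaking bonds in the four-membered ring? The optimised saddle point has 1.56 Å for O6-C4 and 2.47 Å for C2-O1 and 2.34 Å for C2-O6 at the transition state. For the methoxy oxygen's new bond, the forecast of 1.62 Å for O6-C4 was 0.06 Å too long, which counts as a hit. The forecast of 2.40 Å for C2-O1 was 0.07 Å too short, which counts as a hit.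

How far has each bond come? In terms of bond order, O6-C4 has made 74% of its change in bond order, and C2-O1 has made 26% of its change in bond order. The ether bond comes next: C2-O6 has made 77% of its change in bond order. Setting the two new bonds side by side, the blind forecast that O6-C4 would be further along than C2-O1 at the transition state holds: at the transition state, O6-C4 is further along than C2-O1. The carbonyl bond appears as C4-O1 with a bond order of 1.26 at the transition state. As for where this picture sits between the two sides, the saddle point is central.

Now the energies. The calculation gives a barrier of 70.7 kcal/mol above the separate reactants. On that height: the blind forecast of 62.0 kcal/mol for the barrier was 8.7 kcal/mol too low. The two sides differ by a reaction energy of 10.7 kcal/mol. For the way back there is a reverse barrier above the product that comes to 60.0 kcal/mol.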